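Bonds to sort out in `N#CC[C:3](CC#N)=[O+:5][O-:2].CC(C)[OH:7]>>CC(C)[O:7][C:3](CC#N)(CC#N)[O:5][OH:2]`: C3-O7 forms, O2-H7 forms, O7-H7 breaks, and C3-O5 drops to a single bond. As drawn, from left to right, this step is an addition of the O-H bond of a single water or alcohol molecule across a carbonyl oxide, computed in the gas phase. Partner A is `N#CC[C:3](CC#N)=[O+:5][O-:2]`, which bears O2, C3 and O5, and partner B is `CC(C)[OH:7]`, which bears O7 and H7.

Now the neighbours. C3 carries two cyanomethyl arms besides O5. O5 bears the formal plus charge and O2 the formal minus charge. O7 sits on a carbon with two methyl groups. H7 has to travel from O7 to O2, and O5 stays between C3 and O2 in the product. There C3 holds four single bonds: the two arms, O7 and O5.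

Open points for me: does this pass through an intermediate, or does it go in a single run? How long are the bonds at the saddle point? Where between reactant and product does that point lie? Which partner gives electrons, and what does it cost to bend each one into shape?

The path runs in one stage, and its saddle point has a single imaginary frequency of 270i cm-1. The optimised structure there has 2.02 Å for C3-O7 and 1.54 Å for O2-H7 and 1.05 Å for O7-H7 at the transition state. For scale, partner B starts with an O7-H7 distance of 0.98 Å at the reactant end of the path. The product end has a C3-O7 distance of 1.39 Å at the product end of the path and an O2-H7 distance of 0.97 Å.

Bond orders are Wiberg bond orders in the IAO basis and charges are IAO charges, at B3LYP-D3(BJ)/def2-SVP. How far has each bond come? C3-O7 stands at 32% of its change in bond order at the transition state; O2-H7 stands at 18% of its change in bond order; O7-H7 stands at 17% of its change in bond order. At that same point partner A shows a bond order of 1.38 for C3-O5. On average the three forming and breaking bonds stand at 23% of their change in bond order, and the transition state is early. What about the two bonds at H7? Along the path O2-H7 and O7-H7 change together, and at the transition state, O2-H7 and O7-H7 are about equally far along.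

Now the energy side, kept apart from the geometry. Energies are given in free energy (harmonic, 1 atm) at ωB97M-V/def2-TZVP//B3LYP-D3(BJ)/def2-SVP in the gas phase and a barrier is counted from the separated molecules, unless something else is named. Which partner gives electrons? For the orbitals, the gap from the HOMO of partner A to the LUMO of partner B at B3LYP-D3(BJ)/def2-SVP, 8.6 eV, is larger than the gap from the HOMO of partner B to the LUMO of partner A at B3LYP-D3(BJ)/def2-SVP, 4.1 eV. The oxygen of partner B shows -0.57 e on O7 at the reactant end of the path, next to -0.47 e on O7 at the transition state.

What does the bending cost? The electronic distortion energy of partner A at B3LYP-D3(BJ)/def2-SVP in the gas phase, 17.8 kcal/mol, is larger than that of partner B, 4.1 kcal/mol. Set against that cost is an electronic interaction energy of -32.5 kcal/mol between the two distorted partners at the transition state at B3LYP-D3(BJ)/def2-SVP in the gas phase.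

How high is the climb? The calculation gives a barrier of 6.6 kcal/mol at ωB97M-V/def2-TZVP//B3LYP-D3(BJ)/def2-SVP in the gas phase, in free energy (harmonic, 1 atm), above the separated molecules. And where does the step end? It ends at a reaction energy of -38.2 kcal/mol at ωB97M-V/def2-TZVP//B3LYP-D3(BJ)/def2-SVP in the gas phase, in free energy (harmonic, 1 atm), between the separate, relaxed molecules of the two sides.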